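The forecaster thought at once of an intramolecular cycloaddition on seeing `[H]/N=C(C=C)/C=C/C=O` go to `[H]/N=C1/C2C=COCC12`. With labels the step reads `[H]/N=C([CH:1]=[CH2:7])/[CH:8]=[CH:6]/[CH:9]=[O:5]>>[H]/N=C1\[CH:1]2[CH2:7][O:5][CH:9]=[CH:6][CH:8]12`. The drawn structures say this much: C1 and C8 both hang on the imine carbon, the vinyl group runs from C1 out to the methylene end C7, and the other arm runs from C8 through C6 and C9 to the aldehyde oxygen O5. Two new bonds are needed. C8-C1 forms and closes a three-membered ring that includes the imine carbon. C7-O5 forms and closes a six-membered ring that holds the oxygen. Along the way C1-C7 drops to a single bond, C9-O5 drops to a single bond, C8-C6 drops to a single bond, and C9-C6 rises to a double bond. The reacting atoms make up a ring of six.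

The forecaster reasoned that the link between the two reacting arms is a single trigonal carbon. It reasoned that C1 and C8 could only meet by pinching the angle at that carbon toward the angle of a three-membered ring. That pinching was expected to be costly, and it was expected to bring the two carbons close to their final separation at the saddle point. The oxygen end was expected to be the more reluctant one, since the forecaster judged that O5 would win little from binding the methylene end. The carbon-oxygen gap was therefore expected to stay wider than the carbon-carbon gap. The forecaster argued that the price of the small ring and the loss of conjugation in both arms would already be paid on reaching this geometry. It reasoned that the product would itself lie high in energy, so the transition state should be late. For the height, the forecaster thought of an ordinary ring closure of this type as a baseline, and it expected the one-atom link to push the barrier well above that baseline.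

Now to what the calculation gives for the molecule itself. On the course of the step, the path runs in one stage. The saddle point has a single imaginary frequency of 559i cm-1, and its geometry shows C8-C1 at 1.92 Å and C7-O5 at 1.99 Å at the transition state. For reference, the finished product has a C8-C1 distance of 1.56 Å at the product end of the path and a C7-O5 distance of 1.43 Å.

How far have the new bonds come at that point? A word on definitions: charges are IAO charges and bond orders are Wiberg bond orders in the IAO basis, at B3LYP-D3(BJ)/def2-SVP. The calculation finds a bond order of 0.48 for C8-C1 at the transition state and a bond order of 0.41 for C7-O5. As a measure of progress, the two forming bonds have made 48% of their change in bond order on average.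

The remaining question is the height of the climb. On conventions, energies are given in electronic energy at ωB97M-V/def2-TZVP//B3LYP-D3(BJ)/def2-SVP in the gas phase, unless something else is named, and a barrier is counted from the minimum at the reactant end of the path. The calculation gives a barrier of 58.4 kcal/mol in electronic energy above the minimum at the reactant end of the path at ωB97M-V/def2-TZVP//B3LYP-D3(BJ)/def2-SVP in the gas phase. For the whole step it gives a reaction energy of 17.3 kcal/mol in electronic energy between the minima at the two ends of the path at ωB97M-V/def2-TZVP//B3LYP-D3(BJ)/def2-SVP in the gas phase.

That leaves the items one by one. On the carbon-carbon distance: the blind forecast of 1.90 Å for C8-C1 at the transition state came out 0.02 Å too short, which counts as a hit. On the carbon-oxygen distance: the forecast of 2.10 Å for C7-O5 came out 0.11 Å too long, which counts as a hit. On the position of the saddle point along the path: the blind forecast that the transition state would be late does not hold: the transition state is central. On the barrier: the blind forecast of 48.0 kcal/mol for the barrier in electronic energy above the minimum at the reactant end of the path at ωB97M-V/def2-TZVP//B3LYP-D3(BJ)/def2-SVP in the gas phase came out 10.4 kcal/mol too low.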